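In `CCC[C:1]1=[CH:9][CH:5]=[CH:4][C@@H:3]1[B:8](C)C>>CCC[C:1]1=[CH:3][C@@H:4]([B:8](C)C)[CH:5]=[CH:9]1`, the bond B8-C4 has to be made and the bond B8-C3 has to be broken. The step drawn here, read from left to right, is a [1,5]-sigmatropic shift of a boryl group around a cyclopentadiene ring. The reactant `CCC[C:1]1=[CH:9][CH:5]=[CH:4][C@@H:3]1[B:8](C)C` is a neutral molecule built on a five-membered carbon ring, which runs C1, C9, C5, C4, C3 and back to C1. Four of these ring atoms are unsaturated: C9-C1 and C4-C5 are the two double bonds of the diene, and C5-C9 is the single bond that joins them. C3 is the one saturated ring carbon and a stereocentre. It bears one hydrogen and the dimethylboryl group, whose boron atom B8 carries two methyl groups and has three bonds in all, each of them to carbon. C1 bears the propyl chain and no hydrogen, and C9, C5 and C4 bear one hydrogen each. The ring neighbours of C3 are thus C1, with its propyl chain, and C4, with its hydrogen. The boron atom exchanges one ring carbon for the neighbouring one: B8-C3 breaks and B8-C4 forms, and both methyl groups remain on B8. In the same step, C9-C1 drops to a single bond and C3-C1 rises to a double bond. C4-C5 drops to a single bond and C5-C9 rises to a double bond. The five-membered ring remains intact, the propyl chain remains on C1, and each hydrogen remains on its carbon. New in the product `CCC[C:1]1=[CH:3][C@@H:4]([B:8](C)C)[CH:5]=[CH:9]1` is the saturated ring carbon C4, a stereocentre that bears one hydrogen and the dimethylboryl group, while C3 now bears one hydrogen alone and stands between the boron-bearing carbon and the propyl-bearing carbon. B3LYP-D3(BJ)/def2-SVP for energies, geometries and harmonic frequencies alike, an ideal gas at 298.15 K and 1 atm; in this class one molecule passes through the saddle point, and barriers count from the reactant at its lowest located minimum. Added here are the changes in zero-point energy and thermal enthalpy and the entropy term, which is minus the temperature times the change in entropy. The barrier goes from 3.6 kcal/mol in electronic energy to 4.3 kcal/mol in free energy: by +0.7 kcal/mol. The entropy term alone comes to +1.3 kcal/mol: a single molecule keeps its translation and nearly all its rotation on the way to the saddle point. Four in five of 46 counted reactions of the class show a correction from +0.3 kcal/mol to +1.2 kcal/mol, median +0.8 kcal/mol; here it lies inside that range. Among these reactions a correction of +0.8 kcal/mol brought the electronic barrier to the one in free energy, within a margin of 0.5 kcal/mol, in at least four cases in five. This reaction's own sum, 4.4 kcal/mol, misses the computed 4.3 kcal/mol by 0.1 kcal/mol: inside the margin.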